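The three-atom unit `[CH:7]#[N+:1][S-:6]` is a chain of C7, N1 and S6. C7 carries a hydrogen and shares a triple bond with N1, N1 bears the positive formal charge, and S6, at the other end of the chain, bears the negative one. The alkyne `COc1ccc(C[C:5]#[CH:3])cc1` has its triple bond between C5 and C3. C3 carries only a hydrogen. C5 carries a methylene group, and that group links it to a benzene ring with a methoxy group at the opposite ring position. Neither partner is the same at its two ends, so two orientations of the alkyne across the chain are open, and they lead to different products. Each product is a five-membered ring built from sulfur, nitrogen and three carbons, with the methylene group still on C5.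

In the substituted carbon at carbon path, `[CH:7]#[N+:1][S-:6].COc1ccc(C[C:5]#[CH:3])cc1>>COc1ccc(C[c:5]2[cH:7][n:1][s:6][cH:3]2)cc1`, the new bonds are C7-C5 and S6-C3, and the product is `COc1ccc(Cc2cnsc2)cc1`. In the substituted carbon at sulfur path, `[CH:7]#[N+:1][S-:6].COc1ccc(C[C:5]#[CH:3])cc1>>COc1ccc(C[c:5]2[s:6][n:1][cH:7][cH:3]2)cc1`, the new bonds are C7-C3 and S6-C5, and the product is `COc1ccc(C[c:5]2[cH:3][cH:7][n:1][s:6]2)cc1`. Two bonds form on each path. The chain ends C7 and S6 reach for the alkyne carbons C5 and C3 in both cases, and only the partner of each end changes.

The forecaster reasoned that the formal negative charge and high-lying lone pairs of sulfur would give S6 the largest lobe of the occupied frontier orbital. It reasoned that the frontier orbitals of the alkyne would have their larger lobe on C3. The forecaster judged that C7 would be the smaller, more electrophilic end of the chain. The forecaster thought that large lobe should meet large lobe, with S6 bonding to C3 and C7 bonding to C5. It argued that the other orientation would be electronically mismatched. The forecaster expected that the substituted carbon at carbon path would have the lower barrier.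

Unless the sentence names something else, read every energy as electronic energy at ωB97M-V/def2-TZVP on geometries from B3LYP-D3(BJ)/def2-SVP in the gas phase and every barrier as measured from the separated molecules. Now the barriers. The blind forecast that the substituted carbon at carbon path would have the lower barrier does not hold: the barrier in electronic energy above the separated molecules at ωB97M-V/def2-TZVP//B3LYP-D3(BJ)/def2-SVP in the gas phase on the substituted carbon at carbon path, 9.5 kcal/mol, and that on the substituted carbon at sulfur path, 10.1 kcal/mol, are about the same.

What do the two saddle points look like, and how far have the new bonds come in each? The bond orders are of Wiberg's kind, in the IAO basis, at B3LYP-D3(BJ)/def2-SVP. The optimised structure on the way to `COc1ccc(C[c:5]2[cH:7][n:1][s:6][cH:3]2)cc1` has 2.24 Å for C7-C5 and 2.84 Å for S6-C3 at the transition state of the substituted carbon at carbon path. C7-C5 has covered 20% of the way to its product bond order, and S6-C3 has covered 18% of the way to its product bond order. C7-C5 and S6-C3 are about equally far along at the transition state of the substituted carbon at carbon path. The rival saddle point, on the way to `COc1ccc(C[c:5]2[cH:3][cH:7][n:1][s:6]2)cc1`, has 2.28 Å for C7-C3 and 2.92 Å for S6-C5 at the transition state of the substituted carbon at sulfur path. C7-C3 has covered 18% of the way to its product bond order, and S6-C5 has covered 15% of the way to its product bond order. As for the place of the saddle point along each reaction coordinate, the transition state is early in both paths.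

Set side by side, the barrier in electronic energy above the separated molecules at ωB97M-V/def2-TZVP//B3LYP-D3(BJ)/def2-SVP in the gas phase of the substituted carbon at sulfur path and that of the substituted carbon at carbon path lie 0.6 kcal/mol apart, which counts as about the same. On these energies, the substituted carbon at carbon path and the substituted carbon at sulfur path lie too close to name a winner.

A second pair of barriers comes from the method of the geometries: the barrier in electronic energy above the separated molecules at B3LYP-D3(BJ)/def2-SVP in the gas phase on the substituted carbon at carbon path, 5.3 kcal/mol, and that on the substituted carbon at sulfur path, 5.3 kcal/mol, are about the same. The two products remain to be set beside each other: the reaction energy in electronic energy between the separate, relaxed molecules of the two sides at ωB97M-V/def2-TZVP//B3LYP-D3(BJ)/def2-SVP in the gas phase on the substituted carbon at carbon path, -89.3 kcal/mol, and that on the substituted carbon at sulfur path, -90.1 kcal/mol, are about the same.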